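`O[C:3](O)=[O:5].C[N:4]([NH2:7])[CH3:1]`

A six-membered cycle: that is what the forecaster pictured on seeing the two molecules. I retell its reasoning before I look at anything computed.

The drawn structures say this much. H1 leaves C1 and goes to O5. N7 lets go of N4 and bonds to C3. The reacting atoms H1, C1, N4, N7, C3 and O5 close the cycle.

The forecaster reasoned that two sigma bonds would have to be largely broken in one and the same transition state. It thought the compensating bonds would be only partly made there. The forecaster judged that a hydrogen going from carbon to oxygen while a heteroatom migrates should cost far more than an ordinary proton transfer. It thought the weak nitrogen-nitrogen bond would take something off that cost. From these thoughts the forecaster inferred its barrier.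

Then the geometry. The forecaster expected the hydrogen to be roughly midway between its two atoms, and it guessed a stretched bond from the methyl carbon to that hydrogen. The new bond from the amino nitrogen to the carbonyl carbon should still be long, the forecaster argued, since it thought that addition to a carbonyl would reach its transition state well before the full bond length. The forecaster concluded that the geometry would be balanced between the two ends, a central transition state.

Now I go through the calculation, one item at a time. I name the molecules: partner A is `[O:5]=[C:3](O)O`, which bears C3 and O5, and partner B is `C[N:4]([CH3:1])[NH2:7]`, which bears C1, N4, N7 and H1.

I start with the bond at the carbonyl carbon. The optimised saddle point has an N7-C3 distance of 1.50 Å at the transition state, and the path ends with an N7-C3 distance of 1.44 Å at the product end of the path. The blind forecast of 1.75 Å for N7-C3 at the transition state came out 0.25 Å too long.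

Next, the hydrogen. I find a C1-H1 distance of 1.10 Å at the reactant end of the path. At the saddle point the calculation gives a C1-H1 distance of 1.25 Å at the transition state and an H1-O5 distance of 1.37 Å. On that carbon-hydrogen length, the forecast of 1.38 Å for C1-H1 came out 0.13 Å too long, which counts as a hit.

The nitrogen-nitrogen bond comes next. It starts with an N4-N7 distance of 1.41 Å at the reactant end of the path and shows an N4-N7 distance of 1.93 Å at the transition state.

How far has each bond come? I need a convention here: bond orders are Wiberg bond orders in the IAO basis and charges are IAO charges, at B3LYP-D3(BJ)/def2-SVP. Bond by bond, N7-C3 has made 86% of its change in bond order at the transition state, and N4-N7 has made 49% of its change in bond order. For the hydrogen transfer, H1-O5 has made 43% of its change in bond order, and C1-H1 has made 40% of its change in bond order. On average the four forming and breaking bonds stand at 55% of their change in bond order. Where does that place the saddle point between the two ends? The blind forecast that the transition state would be central holds: the saddle point is central.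

Charge is my next question. Partner B has given up 0.39 e of charge at the transition state.

Only the energy is left. The convention: energies are given in electronic energy at ωB97M-V/def2-TZVP//B3LYP-D3(BJ)/def2-SVP in the gas phase, unless something else is named, and a barrier is counted from the complex of the two partners. From end to end the step has a -6.4 kcal/mol reaction energy in electronic energy between the minima at the two ends of the path at ωB97M-V/def2-TZVP//B3LYP-D3(BJ)/def2-SVP in the gas phase. The climb comes out as a 62.5 kcal/mol barrier in electronic energy above the complex of the two partners at ωB97M-V/def2-TZVP//B3LYP-D3(BJ)/def2-SVP in the gas phase. As to the height, the blind forecast of 55.0 kcal/mol for the barrier in electronic energy above the complex of the two partners at ωB97M-V/def2-TZVP//B3LYP-D3(BJ)/def2-SVP in the gas phase came out 7.5 kcal/mol too low.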